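The first thought on seeing the structures goes to the whole step as drawn: `C[S@@:1](=[O:8])[CH2:9]/[CH:4]=[CH:5]/c1ccccc1>>C[S:1][O:8][C@@H:5](c1ccccc1)[CH:4]=[CH2:9]`. As drawn, from left to right, this step is a [2,3]-sigmatropic rearrangement of an allylic sulfoxide or selenoxide (the Mislow-Evans type). In the sulfoxide, S1 carries the oxygen O8, a methyl group and the methylene carbon C9. C9 is joined to C4, and C4 is joined by a double bond to C5, which bears the phenyl group. In the product, O8 sits on C5, S1 keeps its methyl group, and C4 and C9 are the two ends of a terminal double bond. So C5-O8 forms, C9-S1 breaks, C4-C9 rises to a double bond, C5-C4 drops to a single bond and S1-O8 drops to a single bond. At the transition state the reacting atoms O8, S1, C9, C4 and C5 form a ring of five atoms.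

The forecaster argued that conjugation of the phenyl group with the double bond would stabilise the reactant. It reasoned that losing this conjugation on the way to the saddle point would raise the barrier slightly. The forecaster assumed that the product would be less stable than the sulfoxide. It reasoned that the step would then be uphill in electronic energy. The forecaster argued that this direction would push the transition state toward the product side. The forecaster expected C5-O8 to be short already at the transition state. It expected C9-S1 to be strongly stretched there. The forecaster concluded from these distances and the direction of the step that the transition state would be late.

Now to the calculation. Its energies keep to one frame: unless something else is named, barriers are counted from the reactant at its lowest located minimum and given in electronic energy, in the gas phase, at ωB97M-V/def2-TZVP//B3LYP-D3(BJ)/def2-SVP. The climb to the saddle point comes out as a 26.0 kcal/mol barrier in electronic energy above the reactant at its lowest located minimum at ωB97M-V/def2-TZVP//B3LYP-D3(BJ)/def2-SVP in the gas phase. The blind forecast of 24.0 kcal/mol for the barrier in electronic energy above the reactant at its lowest located minimum at ωB97M-V/def2-TZVP//B3LYP-D3(BJ)/def2-SVP in the gas phase lies 2.0 kcal/mol under the calculated value and counts as a hit. Beyond the saddle point the path ends with a reaction energy that comes to 2.5 kcal/mol in electronic energy between the reactant and the product, each at its lowest located minimum at ωB97M-V/def2-TZVP//B3LYP-D3(BJ)/def2-SVP in the gas phase.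

The geometry comes next, beginning with the bond that breaks. The carbon-sulfur bond enters as C9-S1 at 1.89 Å at the reactant end of the path and stands as C9-S1 at 2.59 Å at the transition state. The forecast of 2.42 Å for C9-S1 is 0.17 Å shorter than the calculated value. On the oxygen side, the optimised structure has C5-O8 at 2.06 Å. The forecast of 2.02 Å for C5-O8 is 0.04 Å shorter than the calculated value and counts as a hit. The finished bond appears as C5-O8 at 1.43 Å at the product end of the path.

Two further measures serve from here on: bond orders are Wiberg bond orders in the IAO basis and charges are IAO charges, at B3LYP-D3(BJ)/def2-SVP. The two bonds of the drawn exchange carry a bond order of 0.36 for C5-O8 at the transition state and a bond order of 0.28 for C9-S1. Within the allyl chain and at sulfur, the ring carries a bond order of 1.57 for C4-C9, a bond order of 1.35 for C5-C4 and a bond order of 1.15 for S1-O8. Charges shift around the ring as well. The sulfur atom passes from S1 with a charge of 1.03 e at the reactant end of the path to S1 with a charge of 0.63 e at the transition state. The oxygen atom moves from O8 with a charge of -0.87 e at the reactant end of the path to O8 with a charge of -0.68 e at the transition state. One carbon end of the allyl chain has C5 with a charge of -0.12 e at the reactant end of the path and then C5 with a charge of -0.02 e at the transition state. The other carbon end has C9 with a charge of -0.38 e at the reactant end of the path and then C9 with a charge of -0.27 e at the transition state.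

The path runs in one stage. As to progress, C5-O8 has made 36% of its change in bond order at the transition state, and C9-S1 has made 65% of its change in bond order. The two forming and breaking bonds have made 51% of their change in bond order on average. C9-S1 is further along than C5-O8 at the transition state. On the position of the saddle point, the blind forecast that the transition state would be late does not hold: the saddle point is central.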